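Looking at `[O:3]([C:4](=[O:7])N1C(N=C(c2ccc([N+]([O-])=O)cc2)C[C@H]1c1ccc(Cl)cc1)=S)[C:5]([CH3:8])(C)C>>C[C:5](C)=[CH2:8].c1(Cl)ccc([C@@H]2CC(=NC(=S)N2[C:4]([OH:7])=[O:3])c2ccc(cc2)[N+](=O)[O-])cc1`, the forecaster thought at once that the carbonyl oxygen O7 would act as an internal base. In kind, the step is a loss of isobutene from a tert-butyl carbamate.

Let us read the reactant on the board. C5 carries two methyl groups, a third methyl carbon C8, and O3. O3 is bonded to C4, which bears O7 and a ring nitrogen. As drawn, O7-H8 forms, and C5-O3 and C8-H8 break.

Now we retrace the forecast. The forecaster expected the C5-O3 bond to ionise as O7 took H8. It reasoned that tertiary C5 could carry positive charge. The carbon-oxygen bond should then stretch far ahead of proton transfer. The transition state should look like a tight ion pair of a tert-butyl cation and a carbamate anion. The proton transfer should come late, from a methyl group acidified by that cation-like centre.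

The forecaster judged the nitrogen to be unusual for a carbamate, as part of a thioacyl unit conjugated with a ring imine bearing a nitrophenyl group. It reasoned that sharing the lone pair with the thiocarbonyl group would make the departing fragment a better leaving group. It also expected O7 to be slightly less basic. The forecaster concluded that the leaving-group effect would dominate because charge separation should govern the barrier. It expected a barrier below those of simple tert-butyl esters and carbamates. In the gas phase the ion-pair character should get no stabilisation, and the forecaster reasoned that this would keep the barrier up. It also reasoned that ring closure would freeze rotors as the bond loosened, and that the free-energy barrier would stay close to the enthalpic one. The forecaster pictured C5-O3 as greatly stretched, given the ion-pair character. It expected C8-H8 to be moderately stretched.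

Now we turn to the calculation. The source of the energies and geometries is a neural network potential named OrbMol v2. The potential mimics ωB97M-V/def2-TZVPD. The electronic energies were corrected by a small network taught on related steps at the potential's target DFT level. The zero is the path's first minimum, with gas-phase free energy (Grimme's treatment of low modes, 1 atm and 298 K).

How high does the saddle point stand? We find a barrier that comes to 35.1 kcal/mol. The blind guess of 32.0 kcal/mol for the barrier turned out 3.1 kcal/mol too low. The other energy on our board is a 10.9 kcal/mol reaction energy from start to end of the path, the products staying together as one complex. One starting conformer stands behind the barrier.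

Let us look next at the oxygen that receives the hydrogen. The saddle point has O7-H8 measuring 1.42 Å at the saddle, and the product has an O7-H8 separation of 0.98 Å at the path's product end.

We want to know how far each bond has changed, and the Wiberg bond orders are those of GFN2-xTB. The saddle point shows O7-H8 with a bond order of 0.26 in the transition structure, C5-O3 with a bond order of 0.13 and C8-H8 with a bond order of 0.54. Around C4 we see C4-O7 with a bond order of 1.37 and O3-C4 with a bond order of 1.56. Between C5 and C8 we write down C5-C8 with a bond order of 1.38.

How far has the carbon-oxygen bond stretched? The reactant has C5-O3 measuring 1.47 Å at the reactant end of the path, and the saddle point shows C5-O3 measuring 2.29 Å in the transition state. The forecast of 2.30 Å for C5-O3 turned out 0.01 Å too long.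

And the bond that H8 leaves? The reactant has C8-H8 measuring 1.09 Å at the reactant end, and the saddle point shows a C8-H8 separation of 1.25 Å in the transition state. The guess of 1.28 Å for C8-H8 was 0.03 Å too long. The thermal terms come from the uncorrected potential.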